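A: The bonds to make and break stand in the drawing: `c1(C2N(C(C)=C(C(SC(C)(C)C)=O)[C@H](C=2)c2ccc(C)cc2)[C:1]([O:3][C:8](C)(C)[CH3:9])=[O:4])ccc(cc1)C>>c1c([C@H]2C=C(N(C(=C2C(SC(C)(C)C)=O)C)[C:1](=[O:3])[OH:4])c2ccc(C)cc2)ccc(C)c1.C[C:8](=[CH2:9])C`. O4-H9 has to form; O3-C8 and C9-H9 have to break.

B: What do those atoms carry?

A: C1 is a carbonyl carbon, bonded to the ring nitrogen, to O3 and, by a double bond, to O4. C8 is the central carbon of the tert-butyl group, bonded to O3, to C9 and to two further methyl groups. H9 is one of the hydrogens of the methyl group at C9. None of the reacting atoms lies in the ring.

In kind, the step is a loss of isobutene from a tert-butyl carbamate.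

B: And what changes around those atoms in the products?

A: C1 keeps both oxygens, so the carbon-oxygen bonds there have to trade places. In the products C1-O4 becomes a single bond, C1-O3 turns into a double bond and C8-C9 becomes double. The former H9 sits on O4, and C8 and C9 belong to isobutene.

B: Then the questions are plain. Is H9 closer to C9 or to O4 at the saddle point? How far is O3 from C8 there? Which of the bonds has changed the most?

A: The optimised saddle point has 1.40 Å for O4-H9 and 2.21 Å for O3-C8 and 1.26 Å for C9-H9 at the saddle point.

B: What are those lengths on either side?

A: On one side stand O3-C8 measuring 1.46 Å at the reactant end of the path and C9-H9 measuring 1.09 Å at the path's reactant end. On the other side stands O4-H9 measuring 0.98 Å at the product end.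

B: And how much bond remains at the saddle point?

A: Here bond orders are of Wiberg's kind, taken from GFN2-xTB. For the two bonds that break, the calculation gives a bond order of 0.18 for O3-C8 in the transition state and a bond order of 0.53 for C9-H9. Between H9 and the oxygen, the same structure has a bond order of 0.29 for O4-H9.

B: What about the bonds around C1, and the one between the carbons?

A: Around C1 stand a bond order of 1.36 for C1-O4 and a bond order of 1.46 for C1-O3. The carbons of the future alkene show a bond order of 1.37 for C8-C9.

B: How high is the step?

A: Gas-phase electronic energy is meant, counted from the minimum on the reactant side. Energies and structures were produced by OrbMol v2 (a neural network potential). The potential approximates ωB97M-V in def2-TZVPD. The electronic energies were corrected by a small network taught on like steps at the potential's target DFT level. For this step the computation returns a barrier of 41.5 kcal/mol. A single initial conformer lies behind the barrier.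

B: And where do the products lie?

A: They come out with an energy of reaction of 13.6 kcal/mol from start to end of the path, the products lying together as one complex. The electronic energies hold no zero-point energy, and a hydrogen moves in this step.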